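Which bonds have to be made and broken, and between which labelled atoms, in `C[Si](C)(C)[C:7]1=[CH:8][CH2:9][C:1](=O)[O:2][C@@H:6]1C>>C[Si](C)(C)/[C:7](=[CH:6]\C)[CH:8]=[CH2:9].O=[C:1]=[O:2]`?

As drawn, from left to right, this step is a retro-hetero-Diels-Alder loss of carbon dioxide from a 3,6-dihydro-2-pyranone to a diene.

Two bonds break: C9-C1 and C6-O2. No bond forms between atoms that stand apart in the reactant. C9-C8 rises to a double bond, C7-C6 rises to a double bond and O2-C1 rises to a double bond, while C8-C7 drops to a single bond.

What is the molecule on the left? The reactant `C[C@H]1OC(=O)CC=C1[Si](C)(C)C` is a six-membered ring with one oxygen in it, a cyclic ester.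

What sits at its atoms? C1 is the carbonyl carbon, bonded to its carbonyl oxygen, to the ring oxygen O2 and to C9. C9 bears two hydrogens and C8 bears one. C7 bears the trimethylsilyl group. C6 bears a methyl group and one hydrogen, and it is the stereocentre of the ring.

What stands on the right? There are two molecules. The diene `C[Si](C)(C)/[C:7](=[CH:6]\C)[CH:8]=[CH2:9]` is an open chain running from the methylene end C9 through C8 and C7 to C6, with the trimethylsilyl group on C7 and the methyl group on C6. As drawn, these two groups stand cis across the C7-C6 double bond. The other molecule, `O=[C:1]=[O:2]`, is carbon dioxide, made up of C1, O2 and the carbonyl oxygen of the ring.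

Only the level of the energy changes: the geometries are those of B3LYP-D3(BJ)/def2-SVP; reaction energies are differences between the separate, relaxed molecules of the two sides; electronic energies in the gas phase are used throughout.

At B3LYP-D3(BJ)/def2-SVP this step's reaction energy is 9.0 kcal/mol; at B3LYP-D3(BJ)/def2-TZVP it is 2.9 kcal/mol: a shift of -6.1 kcal/mol.

Within the class, over 492 counted steps, the shift has a median of -6.4 kcal/mol, eight of ten from -7.1 kcal/mol to -5.9 kcal/mol; this step is among those counted and lies inside that span.

On a further step of the class, take 6.4 kcal/mol off the value at B3LYP-D3(BJ)/def2-SVP, and the result estimates its reaction energy at B3LYP-D3(BJ)/def2-TZVP, with a margin of 0.7 kcal/mol (how far the span above reaches from its median); such a margin covers the move from one level to the other and says nothing of the error left at the second.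

Applied to this step, the rule turns 9.0 kcal/mol into 2.6 kcal/mol (less 6.4 kcal/mol), where B3LYP-D3(BJ)/def2-TZVP gives 2.9 kcal/mol, 0.3 kcal/mol away, inside the margin.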